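`C[N@@+:1](c1ccccc1)([CH2:9][C:6]#[CH:3])[O-:2]`

Start with the bonds: C3-O2 has to be made and C9-N1 has to be broken, as drawn in `C[N@@+:1](c1ccccc1)([CH2:9][C:6]#[CH:3])[O-:2]>>C[N:1](c1ccccc1)[O:2][CH:3]=[C:6]=[CH2:9]`. The step drawn here, read from left to right, is a [2,3] shift of propargylamine N-oxides to O-allenyl hydroxylamines. On the left, N1 carries a methyl group, a phenyl ring, the oxygen O2 and the methylene carbon C9, with a formal plus charge on N1 and a formal minus charge on O2. C9 is joined to C6, and C6 is triple-bonded to the end carbon C3. On the right, O2 is bonded to C3, N1 still holds O2, the methyl group and the phenyl ring, and neither atom has a formal charge. C6-C9 rises to a double bond, and C3-C6 is drawn triple on the left and double on the right.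

How high is the saddle point between these two structures? Does that height stay put when the bare electronic energy gives way to other kinds of energy, and how far does it move with each one?

To fix the terms, unless the sentence names something else, read every energy as electronic energy at ωB97M-V/def2-TZVP on geometries from B3LYP-D3(BJ)/def2-SVP in the gas phase and every barrier as measured from the reactant at its lowest located minimum. In those terms the step costs a 22.6 kcal/mol barrier above the reactant at its lowest located minimum, in electronic energy at ωB97M-V/def2-TZVP//B3LYP-D3(BJ)/def2-SVP in the gas phase.

What does zero-point energy do to that height? With it included, the step carries a 20.8 kcal/mol barrier above the reactant at its lowest located minimum, in electronic energy with zero-point energy at ωB97M-V/def2-TZVP//B3LYP-D3(BJ)/def2-SVP in the gas phase. Read as a shift, at B3LYP-D3(BJ)/def2-SVP in the gas phase, electronic energy with zero-point energy in place of electronic energy lowers the barrier, counted from the reactant at its lowest located minimum, by 1.8 kcal/mol.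

Next comes enthalpy. The enthalpy of activation is the enthalpy difference between the saddle point and the reactant, each taken as its electronic energy plus zero-point and thermal energy. The step now carries a 20.9 kcal/mol barrier above the reactant at its lowest located minimum, in enthalpy at ωB97M-V/def2-TZVP//B3LYP-D3(BJ)/def2-SVP in the gas phase. For the matching shift, at B3LYP-D3(BJ)/def2-SVP in the gas phase, enthalpy in place of electronic energy lowers the barrier, counted from the reactant at its lowest located minimum, by 1.7 kcal/mol.

The plain harmonic treatment gives a 20.4 kcal/mol barrier above the reactant at its lowest located minimum, in free energy (harmonic, 1 atm) at ωB97M-V/def2-TZVP//B3LYP-D3(BJ)/def2-SVP in the gas phase. As a shift, at B3LYP-D3(BJ)/def2-SVP in the gas phase, free energy (harmonic, 1 atm) in place of electronic energy lowers the barrier, counted from the reactant at its lowest located minimum, by 2.2 kcal/mol. Does the standard state matter here? Changing it gives a 20.4 kcal/mol barrier above the reactant at its lowest located minimum, in free energy (harmonic, 1 M) at ωB97M-V/def2-TZVP//B3LYP-D3(BJ)/def2-SVP in the gas phase.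

And what of the low modes? Handling them separately gives a 20.7 kcal/mol barrier above the reactant at its lowest located minimum, in free energy (low modes after Grimme, 1 atm) at ωB97M-V/def2-TZVP//B3LYP-D3(BJ)/def2-SVP in the gas phase. Changing the standard state once again leaves me with a 20.7 kcal/mol barrier above the reactant at its lowest located minimum, in free energy (low modes after Grimme, 1 M) at ωB97M-V/def2-TZVP//B3LYP-D3(BJ)/def2-SVP in the gas phase.

Where does the step lead? The step gives a reaction energy that comes to -17.9 kcal/mol between the minima at the two ends of the path, in electronic energy at ωB97M-V/def2-TZVP//B3LYP-D3(BJ)/def2-SVP in the gas phase. The step shows a reaction energy that comes to -26.1 kcal/mol between the minima at the two ends of the path, in electronic energy at B3LYP-D3(BJ)/def2-SVP in the gas phase.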